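`CC(=O)[CH:2]=[N+:5]=[N-:9].CO/[CH:7]=[CH:8]/C`

Bonds to track: C2-C7, N9-C8, C2-N5, C7-C8 and N5-N9, all labelled in `CC(=O)[CH:2]=[N+:5]=[N-:9].CO/[CH:7]=[CH:8]/C>>CO[C@H:7]1[C@H:2](C(C)=O)[N:5]=[N:9][C@@H:8]1C`. The step drawn here, read from left to right, is a 1,3-dipolar cycloaddition of a diazo compound to an alkene.

The diazo partner is `CC(=O)[CH:2]=[N+:5]=[N-:9]`, diazoacetone. Its chain runs from the acetyl group through C2 to N5 and ends at N9. C2 carries that acetyl group and one hydrogen. As drawn, C2 is double-bonded to N5 and N5 is double-bonded to N9, with the formal plus charge on N5 and the formal minus charge on N9. The alkene is `CO/[CH:7]=[CH:8]/C`, an enol ether. C7 carries a methoxy group and one hydrogen, C8 carries a methyl group and one hydrogen, and the methoxy and methyl groups are drawn trans across C7-C8.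

Two bonds form, each joining one end of the diazo chain to one end of the alkene. C2-C7 forms between the diazo carbon and the methoxy-bearing carbon. N9-C8 forms between the terminal nitrogen and the methyl-bearing carbon. C2-N5 drops to a single bond. C7-C8 drops to a single bond. N5-N9 is drawn as a double bond on both sides of the arrow. At the saddle point the reacting atoms C2, N5, N9, C8 and C7 form a ring of five atoms, and the acetyl carbonyl group is s-cis to C2-N5.

The product, `CO[C@H:7]1[C@H:2](C(C)=O)[N:5]=[N:9][C@@H:8]1C`, is a ring of five atoms with no formal charges and a nitrogen-nitrogen double bond inside it. C2 now bears the acetyl group, C7 the methoxy group and C8 the methyl group, each beside one hydrogen, and all three carbons are stereocentres as drawn.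

Counted from the separated molecules; in this class two molecules meet at the saddle point; all at B3LYP-D3(BJ)/def2-SVP, geometries and harmonic frequencies too, as ideal gases at 298.15 K and 1 atm each. Added here are the changes in zero-point energy and thermal enthalpy and the entropy term, which is minus the temperature times the change in entropy. A correction of +14.0 kcal/mol leads from 19.4 kcal/mol in electronic energy to 33.4 kcal/mol in free energy. By itself the entropy term is +13.5 kcal/mol: two molecules that moved freely are one unit at the saddle point, and that motion is now vibration. Over 641 counted reactions of the class: a median of +14.4 kcal/mol, +13.4 kcal/mol to +15.5 kcal/mol for four in five; here it lies inside that range. What to try on a further reaction of the class: add 14.4 kcal/mol, allow a margin of 1.1 kcal/mol; at least four cases in five stayed inside that. This reaction's own sum, 33.8 kcal/mol, misses the computed 33.4 kcal/mol by 0.4 kcal/mol: inside the margin.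

How often such an estimate holds was counted on some computed cases of the class; for further cases it may hold less often.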